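The question is how high the barrier of the step `C[C:5](C)=[S+:6][O-:4].CN(C)C(=O)C[C:9]#[CH:1]>>CN(C)C(=O)C[C:9]1=[CH:1][C:5](C)(C)[S:6][O:4]1` stands and what its transition state looks like. The forecaster could see the drawn structures, the bonds that change, the level and the medium, and it could see no number of the calculation. As drawn, from left to right, this step is a 1,3-dipolar cycloaddition of a sulfine (a thiocarbonyl oxide) to an alkyne. Partner A is `C[C:5](C)=[S+:6][O-:4]`, which bears O4, C5 and S6, and partner B is `[CH:1]#[C:9]CC(=O)N(C)C`, which bears C1 and C9. In partner A, C5 carries two methyl groups and S6 stands between C5 and O4. In partner B, C1 is the terminal alkyne carbon, and C9 carries a methylene that leads to the dimethylamide group. The bonds C5-C1 and O4-C9 form, the C5-S6 bond drops to a single bond, and the C1-C9 bond drops to a double bond. The drawn product ring holds five atoms: C9, C1, C5, S6 and O4.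

The forecaster reasoned, probably mistakenly, that the two methyl groups on C5 would make the carbon end the nucleophilic terminus, while the oxygen end would be the less nucleophilic one; in a sulfine the nucleophilic end is usually the oxygen. It reasoned that the amide group would exert only a weak pull on C9 across the methylene, and that C1 would be the slightly more electrophilic site. The forecaster expected the C5-C1 contact to lead at the transition state, while the O4-C9 contact should still be long. The forecaster argued that an alkyne without an activating group would suit this dipole poorly, and that bending the linear triple bond would have to be paid for. The forecaster judged that the large exothermicity would pull the transition state toward the reactants, but that the advance of the carbon-carbon bond would make it central overall.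

The path has a single stage, and its saddle point has a single imaginary frequency of 443i cm-1. Of the stretching of the two forming bonds in the imaginary mode, C5-C1 makes up 63%. The optimised saddle point has C5-C1 measuring 2.15 Å at the transition state. The forecast of 2.12 Å for C5-C1 is 0.03 Å shorter than the calculated value and counts as a hit. At the oxygen end the structure has O4-C9 measuring 2.28 Å. The forecast of 2.50 Å for O4-C9 is 0.22 Å longer than the calculated value. The closed ring has C5-C1 measuring 1.51 Å at the product end of the path and O4-C9 measuring 1.36 Å.

Now the energy of the climb. What follows is electronic energy with zero-point energy at ωB97M-V/def2-TZVP on geometries from B3LYP-D3(BJ)/def2-SVP in the gas phase wherever nothing else is named, with each barrier counted from the separated molecules. A preliminary figure for the climb is an 11.7 kcal/mol barrier in electronic energy above the separated molecules at B3LYP-D3(BJ)/def2-SVP in the gas phase. The final figure is a 23.4 kcal/mol barrier in electronic energy with zero-point energy above the separated molecules at ωB97M-V/def2-TZVP//B3LYP-D3(BJ)/def2-SVP in the gas phase. The blind forecast of 22.0 kcal/mol for the barrier in electronic energy with zero-point energy above the separated molecules at ωB97M-V/def2-TZVP//B3LYP-D3(BJ)/def2-SVP in the gas phase lies 1.4 kcal/mol under the calculated value and counts as a hit. For the step as a whole the calculation arrives at a reaction energy in electronic energy with zero-point energy between the separate, relaxed molecules of the two sides at ωB97M-V/def2-TZVP//B3LYP-D3(BJ)/def2-SVP in the gas phase that comes to -45.7 kcal/mol.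

What does reaching the saddle point cost each partner? The electronic distortion energy of partner A at B3LYP-D3(BJ)/def2-SVP in the gas phase, 16.5 kcal/mol, is larger than that of partner B, 10.6 kcal/mol. Opposite these distortions stands an electronic interaction energy of -15.3 kcal/mol between the two distorted partners at the transition state at B3LYP-D3(BJ)/def2-SVP in the gas phase. Between the frontier orbitals, the gap from the HOMO of partner A to the LUMO of partner B at B3LYP-D3(BJ)/def2-SVP, 6.7 eV, is larger than the gap from the HOMO of partner B to the LUMO of partner A at B3LYP-D3(BJ)/def2-SVP, 4.9 eV.

The electronic picture comes next. By bond order is meant the Wiberg bond order in the IAO basis, by charge the IAO charge, at B3LYP-D3(BJ)/def2-SVP. Across the two partners, partner A has taken up 0.04 e of charge at the transition state, and partner B has given up 0.04 e of charge at the transition state. Among the bonds already present, the saddle point has a bond order of 1.27 for C5-S6 at the transition state, a bond order of 1.14 for S6-O4 and a bond order of 2.47 for C1-C9. The bond order of C5-C1 at the transition state, 0.37, is larger than that of O4-C9, 0.24. C5-C1 has covered 37% of the way to its product bond order at the transition state, and O4-C9 has covered 23% of the way to its product bond order. On average the two forming bonds stand at 30% of their change in bond order. As for the position of the saddle point along the path, the blind forecast that the transition state would be central does not hold: the saddle point is early.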